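The forecaster had the drawn structures, the list of bonds that change, the level of theory and the medium. It had no energy, no distance and no bond order from the calculation.

What do the structures say? The reactant `C[C:6](C(O)[CH:4]([C:7](=O)O)[NH2:5])=[O:9]` carries an amino group and a carboxyl group on C4, a hydroxyl-bearing carbon next to it, and then the ketone carbon C6 with its oxygen O9. In the product `[H]/[N:5]=[CH:4]/C(O)[C:6](C)([OH:9])[C:7](=O)O` the carboxyl carbon C7 sits on C6. C4-C7 breaks and C7-C6 forms. N5-H5 breaks and O9-H5 forms. C4-N5 rises to a double bond, and C6-O9 drops to a single bond. The ketone becomes a tertiary alcohol and the amine an imine.

How did the forecast reach a barrier? The forecaster reasoned that the nitrogen lone pair would push toward C4 as the carboxyl group leaves. It thought that O9 would take up the proton that nitrogen sheds. The forecaster judged the proton relay to be geometrically comfortable. The carbon shift was expected to be the costly part, because the forecaster pictured C7 bridging two carbons that are not neighbours, with poor overlap to both. The forecaster thought the carboxyl group a poor migrating group. It reasoned that the lone pair and the proton transfer would give only some relief, so a very high barrier was expected.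

What did the forecast make of the geometry? The forecaster pictured the carbon migration as roughly symmetric. The breaking carbon-carbon bond was expected to be stretched, and the forming one was expected to be somewhat more stretched still. On the position of the transition state, the forecaster expected a structure lying midway between reactant and product.

Now the optimised geometry. In the reactant the bond that must go appears as C4-C7 measuring 1.53 Å at the reactant end of the path, and the saddle point has C4-C7 measuring 2.38 Å at the transition state. The forecast of 2.15 Å for C4-C7 is 0.23 Å shorter than the calculated value.

What of the new carbon-carbon bond? The optimised saddle point shows C7-C6 measuring 2.10 Å, against C7-C6 measuring 1.54 Å at the product end of the path. For this contact, the blind forecast of 2.25 Å for C7-C6 at the transition state is 0.15 Å longer than the calculated value and counts as a hit. But the guess that the forming bond would be more stretched than the breaking one does not hold.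

Where is the hydrogen at that point? The reacting atoms form a ring of six atoms at the transition state, and H5 is one of them. The calculation places N5-H5 measuring 1.08 Å and O9-H5 measuring 1.57 Å.

How far has each bond come? A word on definitions: the charges are IAO charges and the bond orders are of Wiberg's kind, in the IAO basis, at B3LYP-D3(BJ)/def2-SVP. For the carbon pair, C4-C7 has covered 81% of the way to its product bond order at the transition state, while C7-C6 has covered 42% of the way to its product bond order. The carbon migration is thus less symmetric than forecast, with breaking ahead of forming. For the hydrogen pair, N5-H5 has covered 24% of the way to its product bond order, and O9-H5 has covered 21% of the way to its product bond order. As an overall figure, on average the four forming and breaking bonds stand at 42% of their change in bond order. The blind forecast that the transition state would be central holds: this is a central transition state.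

How high is the climb? For the energies, what follows is electronic energy at ωB97M-V/def2-TZVP on geometries from B3LYP-D3(BJ)/def2-SVP in the gas phase wherever nothing else is named, with each barrier counted from the minimum at the reactant end of the path. Between its two ends the step has a reaction energy of 10.1 kcal/mol in electronic energy between the minima at the two ends of the path at ωB97M-V/def2-TZVP//B3LYP-D3(BJ)/def2-SVP in the gas phase. The saddle point stands at a barrier in electronic energy above the minimum at the reactant end of the path at ωB97M-V/def2-TZVP//B3LYP-D3(BJ)/def2-SVP in the gas phase that comes to 62.1 kcal/mol. Regarding this height, the blind forecast of 62.0 kcal/mol for the barrier in electronic energy above the minimum at the reactant end of the path at ωB97M-V/def2-TZVP//B3LYP-D3(BJ)/def2-SVP in the gas phase lies 0.1 kcal/mol under the calculated value and counts as a hit.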